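Let us begin at the whiteboard with the ring of reacting atoms at the saddle point, the place where the bonds change, and with the reaction as drawn: `CS[c:7]1o[cH:3][cH:8][cH:5]1.CC(=O)OC[CH:9]=[O:2]>>CS[C@:7]12O[C@H:3]([CH:8]=[CH:5]1)[O:2][C@@H:9]2COC(C)=O`. Going round that ring at the saddle point, we meet C7, C5, C8, C3, O2 and C9, six atoms in all. The saddle point is endo, with the acetoxymethyl group as the reference. As drawn, from left to right, this step is a hetero-Diels-Alder reaction of a diene with a heterodienophile.

Now we read the structures. The five-membered ring on the left holds C7, C5, C8, C3 and a ring oxygen, and C7 carries the methylsulfanyl group. The partner is an aldehyde: C9 is its carbonyl carbon, O2 its oxygen, and C9 carries the acetoxymethyl group. Two bonds form, C7-C9 and C3-O2. C9-O2 drops to a single bond. C7-C5 and C8-C3 drop to single bonds, and C5-C8 rises to a double bond. The ring oxygen stays bonded to C7 and to C3, so it becomes a bridge in the product.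

We optimise the saddle point and the minima on both sides at B3LYP-D3(BJ)/def2-SVP, and every other level is a single point on those geometries. What does each of those levels do to the barrier of this one step? How high is the barrier at each of them? And what lies between the two sides of the step? From here on, the level is B3LYP-D3(BJ)/def2-SVP in the gas phase, the energies are given in electronic energy and a barrier is counted from the separated molecules, unless something else is named.

We start with the pair of levels that share a functional and differ in basis set. For the first of the pair, with B3LYP-D3(BJ)/def2-SVP as the reference, M06-2X/6-311+G(d,p)//B3LYP-D3(BJ)/def2-SVP gives a barrier, counted from the separated molecules, that is 1.6 kcal/mol higher, in electronic energy in the gas phase. For the second, with B3LYP-D3(BJ)/def2-SVP as the reference, M06-2X/def2-TZVP//B3LYP-D3(BJ)/def2-SVP gives a barrier, counted from the separated molecules, that is 3.8 kcal/mol higher, in electronic energy in the gas phase. The next level keeps that basis set and brings in another functional. Here, with B3LYP-D3(BJ)/def2-SVP as the reference, PBE0-D3(BJ)/def2-TZVP//B3LYP-D3(BJ)/def2-SVP gives a barrier, counted from the separated molecules, that is 1.1 kcal/mol higher, in electronic energy in the gas phase. The last level shares its basis set with the geometry's own level. In this case, with B3LYP-D3(BJ)/def2-SVP as the reference, ωB97X-D/def2-SVP//B3LYP-D3(BJ)/def2-SVP gives a barrier, counted from the separated molecules, that is 2.0 kcal/mol higher, in electronic energy in the gas phase.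

So what are the barriers themselves, taken in the same order? On the geometries optimised at B3LYP-D3(BJ)/def2-SVP, the saddle point's and those of the minima on both sides, the barrier in electronic energy above the separated molecules in the gas phase comes to 17.9 kcal/mol at B3LYP-D3(BJ)/def2-SVP, 19.5 kcal/mol at M06-2X/6-311+G(d,p), 21.7 kcal/mol at M06-2X/def2-TZVP, 19.0 kcal/mol at PBE0-D3(BJ)/def2-TZVP and 19.9 kcal/mol at ωB97X-D/def2-SVP.

Now we turn to the two sides of the step. The geometry's own level gives a reaction energy of 1.4 kcal/mol in electronic energy between the separate, relaxed molecules of the two sides at B3LYP-D3(BJ)/def2-SVP in the gas phase. The pair that shares a functional gives a reaction energy of -2.0 kcal/mol in electronic energy between the separate, relaxed molecules of the two sides at M06-2X/6-311+G(d,p)//B3LYP-D3(BJ)/def2-SVP in the gas phase and a reaction energy of 0.2 kcal/mol in electronic energy between the separate, relaxed molecules of the two sides at M06-2X/def2-TZVP//B3LYP-D3(BJ)/def2-SVP in the gas phase. Then come a reaction energy of -0.9 kcal/mol in electronic energy between the separate, relaxed molecules of the two sides at PBE0-D3(BJ)/def2-TZVP//B3LYP-D3(BJ)/def2-SVP in the gas phase and a reaction energy of -1.9 kcal/mol in electronic energy between the separate, relaxed molecules of the two sides at ωB97X-D/def2-SVP//B3LYP-D3(BJ)/def2-SVP in the gas phase.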